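How does this boron chloride add across the alkyne, and in what sequence do the bonds change?

Let us take it slowly, and start with the two molecules as drawn. The alkyne is `CCC(C)(C)[C:5]#[CH:6]`. It is a terminal alkyne: C6 carries a single hydrogen, and C5 carries a carbon that bears two methyl groups and an ethyl group. The boron partner is `C[B:8](Cl)[Cl:3]`. Its boron, B8, holds one methyl group and two chlorines, and Cl3 is the labelled one of these. With both in view, the whole step is `CCC(C)(C)[C:5]#[CH:6].C[B:8](Cl)[Cl:3]>>CCC(C)(C)/[C:5](=[CH:6]/[Cl:3])[B:8](C)Cl`.

The step drawn here, read from left to right, is a haloboration of an alkyne, boron and the halogen adding to one side over four centres.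

Now compare the two sides atom by atom. On the right, B8 is bonded to C5, the carbon with the alkyl group. Cl3 is bonded to C6, which keeps its hydrogen. B8 keeps its methyl group and its other chlorine. So C5-B8 forms, C6-Cl3 forms and B8-Cl3 breaks: two bonds form and one breaks. C5-C6 is drawn triple on the left and double on the right.

That much the drawing tells us. To follow these atoms along the path, two conventions come in here. Unless something else is named, an energy here is an electronic energy at B3LYP-D3(BJ)/def2-SVP in the gas phase and a barrier is counted from the complex of the two partners. Also, by bond order is meant the Wiberg bond order in the IAO basis, by charge the IAO charge.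

Watch the four atoms C5, C6, B8 and Cl3: 2% of the way along the stretch of the path in which the bonds change, the electronic energy at B3LYP-D3(BJ)/def2-SVP in the gas phase lies 9.6 kcal/mol above the complex of the two partners; C5-B8 measures 2.56 Å (bond order 0.09), C6-Cl3 measures 2.90 Å (0.01), B8-Cl3 measures 1.79 Å (1.11).

Where does the transition state of this shift of Cl3 from B8 to C6 lie? The transition state is reached at 46% of the stretch of the path in which the bonds change.

How high is the barrier for joining B8 to C5 and passing Cl3 to C6? The calculation gives a 21.9 kcal/mol barrier in electronic energy above the complex of the two partners at B3LYP-D3(BJ)/def2-SVP in the gas phase. Beside it stands a 23.7 kcal/mol barrier in electronic energy above the complex of the two partners at ωB97M-V/def2-TZVP//B3LYP-D3(BJ)/def2-SVP in the gas phase.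

How far have C5-B8, C6-Cl3 and B8-Cl3 come at that point? The three forming and breaking bonds have made 42% of their change in bond order at the transition state, on average: by that measure (under 40% early, over 60% late) it is central; where it lies on the way, in per cent of the stretch, is another measure.

Has C5-B8 come further than the other two at the transition state? C5-B8 is further along than C6-Cl3 at the transition state, and C5-B8 is further along than B8-Cl3 at the transition state.

Do C5-B8, C6-Cl3 and B8-Cl3 change together or one after the other? Along the path C5-B8 changes before C6-Cl3, and along the path C6-Cl3 and B8-Cl3 change together. Bond by bond, C5-B8 is half changed at 37% of the stretch of the path in which the bonds change, C6-Cl3 is half changed at 56% of that stretch, and B8-Cl3 is half changed at 57% of that stretch. The path has a single stage.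

Now look at C6, Cl3 and B8 once more, along with C5: 98% of the way along the stretch of the path in which the bonds change, the electronic energy at B3LYP-D3(BJ)/def2-SVP in the gas phase lies 2.4 kcal/mol below the complex of the two partners; C5-B8 measures 1.57 Å (bond order 0.94), C6-Cl3 measures 1.80 Å (0.97), B8-Cl3 measures 2.59 Å (0.16).

From the point at 98% of that stretch the energy has 5.5 kcal/mol yet to fall to the minimum at the product end of the path. The calculation gives a reaction energy that comes to -7.9 kcal/mol in electronic energy between the minima at the two ends of the path at B3LYP-D3(BJ)/def2-SVP in the gas phase.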